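`C/[N:1]=[N+:6](\C)[N-:3]c1ccccc1Cl.Br[C:2]#[CH:7]>>C[N:1]1[N:6](C)[N:3](c2ccccc2Cl)[CH:7]=[C:2]1Br`

`C/[N:1]=[N+:6](\C)[N-:3]C(=O)C(F)(F)F.Br[C:2]#[CH:7]>>C[N:1]1[N:6](C)[N:3](C(=O)C(F)(F)F)[CH:7]=[C:2]1Br`

Each of the two reactions drawn here, read from left to right, is a 1,3-dipolar cycloaddition of an azimine to an alkyne.

One swap separates the two structures: the group on N3. In the 2-chlorophenyl member, N3 carries a benzene ring with a chlorine on the ring carbon next to the one attached to N3. In the trifluoroacetyl member, N3 carries a carbonyl carbon, which in turn bears a trifluoromethyl group. Everything else is common to both.

The azimine is a chain of three nitrogens, N1, N6 and N3. N1 has a methyl group and a double bond to N6. N6 has a second methyl group and the formal positive charge, and N3 has the formal negative charge. The alkyne has bromine on C2, hydrogen on C7 and a triple bond C2-C7.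

Two bonds form, N1-C2 and N3-C7, and no bond breaks. N1-N6 drops to a single bond, and C2-C7 ends up as a double bond. The swapped group sits directly on N3, an atom that gains a bond, and it stays attached there.

Each product is a neutral ring of five atoms, N1, N6, N3, C7 and C2.

Either member's barrier starts from the separated molecules; gaps of 1.0 kcal/mol or less are left uncalled; one set of geometries, from B3LYP-D3(BJ)/def2-SVP, serves both kinds of energy, and the harmonic frequencies come from there too; the barriers are given at B3LYP-D3(BJ)/def2-SVP, in the gas phase, all of them; 298.15 K and 1 atm, ideal gas, are the conditions of the free energies; from two separated molecules a barrier in free energy also counts the free motion that is lost when the two move as one at the saddle point, which the electronic energy leaves out.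

The 2-chlorophenyl member's barrier stands at 9.1 kcal/mol and the trifluoroacetyl member's at 5.9 kcal/mol in electronic energy; the gap is 3.2 kcal/mol, and the lower barrier is the trifluoroacetyl member's.

In free energy the barrier is 21.7 kcal/mol for the 2-chlorophenyl member and 18.6 kcal/mol for the trifluoroacetyl member, a gap of 3.1 kcal/mol with the trifluoroacetyl member as the lower.

From electronic energy to free energy the 2-chlorophenyl member's barrier moves by +12.6 kcal/mol and the trifluoroacetyl member's by +12.7 kcal/mol; the gap between the two, counted as the trifluoroacetyl member's barrier less the 2-chlorophenyl member's, changes from -3.2 kcal/mol to -3.1 kcal/mol, by 0.1 kcal/mol.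

For the 546 pairs counted in this class, which 368 reactions make up, barriers move by 13.2 kcal/mol in the median, gaps by 0.5 kcal/mol, each taken without its sign; in eight of ten pairs the gap moves by 1.0 kcal/mol at most; taken over the 364 pairs whose gap is called in electronic energy: the same order in free energy in 324, the other order in 1, too close to call in 39; this pair is one of those counted.

Should a further pair of this class come up, the gap in electronic energy stands for the gap in free energy, give or take 1.0 kcal/mol in eight cases of ten; against a gap's 0.5 kcal/mol, a barrier's own median move is 13.2 kcal/mol: twice as much or more; these numbers leave aside how near the harmonic treatment comes to the truth.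

Here the gap moves by 0.1 kcal/mol, which is within the allowance of 1.0 kcal/mol; and the order stands: the lower barrier is the trifluoroacetyl member's in electronic energy and in free energy.

How often such an estimate holds was counted on some computed cases of the class; for further cases it may hold less often.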